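`CCC[C:2]1=[C:4](C(F)(F)F)[C@H:9]2CC[C@@H:8]1[C:7]2=[O:1]>>CCC[C:2]1=[CH:8]CC[CH:9]=[C:4]1C(F)(F)F.[C-:7]#[O+:1]`

`N#Cc1cccc([C:2]2=[C:4](C(F)(F)F)[C@H:9]3CC[C@@H:8]2[C:7]3=[O:1])c1>>N#Cc1cccc([C:2]2=[CH:8]CC[CH:9]=[C:4]2C(F)(F)F)c1.[C-:7]#[O+:1]`

As drawn, from left to right, either reaction is a cheletropic loss of carbon monoxide from a cyclic ketone to a diene.

The bridged skeleton, the carbonyl bridge and the trifluoromethyl group are common to the propyl member and the 3-cyanophenyl member. Each reactant is a bicyclic ketone: a six-membered carbon ring with one carbon-carbon double bond and two methylene groups, spanned by a one-carbon carbonyl bridge. The bridgehead atoms are C8 and C9, each carrying one hydrogen, and the carbonyl carbon C7, double-bonded to O1, is joined to both. The ring double bond lies between C2 and C4; C2 is bonded to C8, and C4 is bonded to C9. The trifluoromethyl group stands on C4. In both reactions two bonds break, C9-C7 and C8-C7. C9-C4 rises to a double bond, C2-C8 rises to a double bond, C7-O1 rises to a triple bond, and C4-C2 drops to a single bond. The one group that differs stands on C2: a propyl chain in the propyl member, a phenyl ring with a cyano group at its meta position in the 3-cyanophenyl member. C2 breaks no bond as drawn, but both of its ring bonds change between single and double, and it is bonded to C8, one end of a breaking bond. The products are carbon monoxide, made up of C7 and O1, and a cyclohexadiene with its double bonds at C2-C8 and C9-C4, carrying the trifluoromethyl group on C4 and the varied group on C2.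

One set of geometries, from the gas phase, serves both media; a barrier means, for both members, the height above the reactant at its lowest located minimum; a gap is called only where it is larger than 1.0 kcal/mol; the numbers compared are electronic energies at B3LYP-D3(BJ)/def2-SVP.

The propyl member comes to a barrier of 35.7 kcal/mol in the gas phase, the 3-cyanophenyl member to one of 35.0 kcal/mol: 0.7 kcal/mol apart, and so too close to call.

In a conductor-like polarizable continuum model of acetonitrile the barrier is 37.5 kcal/mol for the propyl member and 36.3 kcal/mol for the 3-cyanophenyl member, a gap of 1.2 kcal/mol with the 3-cyanophenyl member as the lower.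

From the gas phase to the conductor-like model of acetonitrile the propyl member's barrier moves by +1.8 kcal/mol and the 3-cyanophenyl member's by +1.3 kcal/mol; with its sign, as the 3-cyanophenyl member's barrier less the propyl member's, the gap reads -0.7 kcal/mol and then -1.2 kcal/mol: a move of 0.5 kcal/mol.

Across 320 counted pairs of 264 reactions in this class, the same change of medium moves a barrier by 2.0 kcal/mol in the median and a pair's gap by 0.3 kcal/mol, sizes without sign; eight of ten gaps move by 0.6 kcal/mol or less; 131 of the pairs have a gap that is called in the gas phase: in the conductor-like model of acetonitrile the order is kept in 116 of these, turned round in none and too close to call in 15; this pair is one of those counted.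

Turning to a further pair of the class, the gap in the gas phase stands for the gap in the conductor-like model of acetonitrile, give or take 0.6 kcal/mol in eight cases of ten; a single barrier is another matter: its median move, 2.0 kcal/mol, is at least twice the gap's, 0.3 kcal/mol; the 0.6 kcal/mol comes from the spread of the gaps' moves and holds nothing of the error of the continuum model.

Here the gap moves by 0.5 kcal/mol and so lies within the 0.6 kcal/mol that eight of ten keep; in the gas phase the two are too close to call; in the conductor-like model of acetonitrile the 3-cyanophenyl member has the lower barrier.

How often such an estimate holds was counted on some computed cases of the class; for further cases it may hold less often.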